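A: On seeing the structures, the forecaster thought of a hydrogen shift between two neighbouring ring carbons. The reactant is `N#Cc1ccoc1`, and in the labelled form `N#C[c:7]1cc[o:8][cH:5]1` the hydrogen H5 sits on C5, the ring carbon next to the ring oxygen O8.

B: And where does H5 go?

A: To C7, the ring carbon that carries the cyano group. C5-H5 breaks and C7-H5 forms. H5, C5 and C7 make up a ring of three atoms at the transition state. The product is `N#C[C@@H:7]1[C-:5]=[O+:8]C=C1`, drawn with a positive formal charge on O8 and a negative one on C5.

B: What did the forecaster make of that product?

A: The forecaster reasoned that the product would lie high above the furan, since C7 would end up saturated and C5 divalent. It thought that the oxygen lone pair should ease the situation at C5 somewhat. It also reasoned that the way back should need only a small activation.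

B: How did that lead to a barrier?

A: The forecaster argued that the forward barrier should be the cost of reaching the product plus a small increment for the way back. Its guess for the barrier would follow from adding these two.

B: And the geometry?

A: The forecaster reasoned that a step with such a costly product should have a transition state like the product. It expected H5 to bridge the two carbons and to stand closer to C7 than to C5. The breaking bond was expected to be stretched beyond its normal length, and the forming bond was expected to be already fairly short.

B: Then the geometry of the calculation, please, starting from the reactant.

A: The calculation gives C5-H5 measuring 1.09 Å at the reactant end of the path. At the saddle point it finds C7-H5 at 1.26 Å and C5-H5 at 1.40 Å at the transition state. The new bond settles as C7-H5 measuring 1.11 Å at the product end of the path.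

B: How far have the two bonds changed at the saddle point?

A: A convention is needed here: by bond order is meant the Wiberg bond order in the IAO basis, by charge the IAO charge, at B3LYP-D3(BJ)/def2-SVP. The calculation then gives C7-H5 with a bond order of 0.51 at the transition state and C5-H5 with a bond order of 0.36. In terms of progress, on average the two forming and breaking bonds stand at 61% of their change in bond order.

B: Is there any intermediate stop on the way?

A: According to the calculation, the path runs in one stage.

B: Now the energies. On what footing?

A: For the energies, what follows is electronic energy at ωB97M-V/def2-TZVP on geometries from B3LYP-D3(BJ)/def2-SVP in the gas phase wherever nothing else is named, with each barrier counted from the minimum at the reactant end of the path. The calculation gives a 74.0 kcal/mol barrier in electronic energy above the minimum at the reactant end of the path at ωB97M-V/def2-TZVP//B3LYP-D3(BJ)/def2-SVP in the gas phase. For the step as a whole it gives a reaction energy of 63.2 kcal/mol in electronic energy between the minima at the two ends of the path at ωB97M-V/def2-TZVP//B3LYP-D3(BJ)/def2-SVP in the gas phase.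

B: Then take the guesses one by one. What of the barrier?

A: On the height, the blind forecast of 70.0 kcal/mol for the barrier in electronic energy above the minimum at the reactant end of the path at ωB97M-V/def2-TZVP//B3LYP-D3(BJ)/def2-SVP in the gas phase came out 4.0 kcal/mol too low.

B: The place of the saddle point?

A: On that item, the blind forecast that the transition state would be late holds: the saddle point is late.

B: The forming bond?

A: For the bond to C7, the blind forecast of 1.28 Å for C7-H5 at the transition state came out 0.02 Å too long, which counts as a hit.

B: And the breaking one?

A: For the bond to C5, the forecast of 1.42 Å for C5-H5 came out 0.02 Å too long, which counts as a hit.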